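`Cl[C:3]1=[CH:9][CH:4]=[CH:7]C1.COC(=O)[CH:1]=[CH2:2]`

Student: How high is the barrier of this cycloaddition, and how does the number depend on the level at which it is evaluated?

Tutor: Start with the bonds. C3-C1 forms and C7-C2 forms; these are the two new bonds that join the diene `Cl[C:3]1=[CH:9][CH:4]=[CH:7]C1` to the acrylate `[CH2:2]=[CH:1]C(=O)OC`. In the diene, C3-C9 drops to a single bond and C4-C7 drops to a single bond, while C9-C4 rises to a double bond. In the acrylate, C1-C2 drops to a single bond. C3 carries the chlorine and C1 carries the ester group, so in the product `COC(=O)[C@@H]1C[C@H]2C=C[C@]1(Cl)C2` these two substituted carbons are neighbours. At the saddle point the reacting atoms form a ring of six atoms, with the diene s-cis, and the approach is the exo one.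

The saddle point and the minima on both sides were optimised at B3LYP-D3(BJ)/def2-SVP in the gas phase; each other level is a single point on those structures. Before any number, the convention: energies are given in electronic energy at B3LYP-D3(BJ)/def2-SVP in the gas phase, unless something else is named, and a barrier is counted from the separated molecules.

What does each level give for the climb? In the calculation, with the saddle point and the minima on both sides kept as optimised at B3LYP-D3(BJ)/def2-SVP, the barrier in electronic energy above the separated molecules in the gas phase comes to 5.9 kcal/mol at B3LYP-D3(BJ)/def2-SVP, 16.6 kcal/mol at B3LYP/def2-SVP, 10.9 kcal/mol at B3LYP-D3(BJ)/def2-TZVP, 12.3 kcal/mol at M06-2X/def2-TZVP, 3.5 kcal/mol at PBE0-D3(BJ)/def2-SVP and 13.3 kcal/mol at ωB97X-D/6-311+G(d,p).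

And what does the reaction return once both bonds are closed? The geometry's own level yields a -29.7 kcal/mol reaction energy in electronic energy between the separate, relaxed molecules of the two sides at B3LYP-D3(BJ)/def2-SVP in the gas phase. With the dispersion term left out we have a -20.0 kcal/mol reaction energy in electronic energy between the separate, relaxed molecules of the two sides at B3LYP/def2-SVP//B3LYP-D3(BJ)/def2-SVP in the gas phase. The triple-zeta single point has a -22.0 kcal/mol reaction energy in electronic energy between the separate, relaxed molecules of the two sides at B3LYP-D3(BJ)/def2-TZVP//B3LYP-D3(BJ)/def2-SVP in the gas phase. Next comes a -28.5 kcal/mol reaction energy in electronic energy between the separate, relaxed molecules of the two sides at M06-2X/def2-TZVP//B3LYP-D3(BJ)/def2-SVP in the gas phase. Then there is a -39.3 kcal/mol reaction energy in electronic energy between the separate, relaxed molecules of the two sides at PBE0-D3(BJ)/def2-SVP//B3LYP-D3(BJ)/def2-SVP in the gas phase. The remaining level supplies a -31.5 kcal/mol reaction energy in electronic energy between the separate, relaxed molecules of the two sides at ωB97X-D/6-311+G(d,p)//B3LYP-D3(BJ)/def2-SVP in the gas phase.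

Now the shifts of the barrier against the geometry's own level, in the same order. What does the dispersion term do? At B3LYP-D3(BJ)/def2-SVP, in electronic energy, the D3(BJ) dispersion term lowers the barrier, counted from the separated molecules, by 10.8 kcal/mol. For the change of basis set alone, in electronic energy in the gas phase, the change from B3LYP-D3(BJ)/def2-SVP to B3LYP-D3(BJ)/def2-TZVP//B3LYP-D3(BJ)/def2-SVP raises the barrier, counted from the separated molecules, by 5.0 kcal/mol. Turning to the next level, in electronic energy in the gas phase, the change from B3LYP-D3(BJ)/def2-SVP to M06-2X/def2-TZVP//B3LYP-D3(BJ)/def2-SVP raises the barrier, counted from the separated molecules, by 6.4 kcal/mol. Staying with the basis set of the geometry, in electronic energy in the gas phase, the change from B3LYP-D3(BJ)/def2-SVP to PBE0-D3(BJ)/def2-SVP//B3LYP-D3(BJ)/def2-SVP lowers the barrier, counted from the separated molecules, by 2.4 kcal/mol. Finally, in electronic energy in the gas phase, the change from B3LYP-D3(BJ)/def2-SVP to ωB97X-D/6-311+G(d,p)//B3LYP-D3(BJ)/def2-SVP raises the barrier, counted from the separated molecules, by 7.4 kcal/mol.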